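Let us put the step on the board and read it: `c1cc(ccc1)C1CC[N:8](CC1)CCCN/C(=N/[H])N.[CH3:2][Br:7]>>[H]/N=C(\N)NCCC[N@+:8]1([CH3:2])CC[C@@H](c2ccccc2)CC1.[Br-:7]`. In the substrate N8 is a ring nitrogen bonded to three carbons, two in the saturated ring and one at the head of a chain of three methylene groups. That chain ends in a guanidine group. A phenyl group sits on the ring carbon three bonds from N8. In the bromomethane, C2 carries three hydrogens and Br7.

Now compare the two sides. The N8-C2 bond forms and C2-Br7 breaks. In the product, N8 bears a formal positive charge and Br7 stands apart as an anion with a formal negative charge. In kind, the step is a displacement of halide from an alkyl halide by a tertiary amine.

We have one saddle point here, so how high is its barrier? Is that one number or several? And what changes when we change the kind of energy, or the place from which we count?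

For the energies on this board, barriers start from the separate molecules, in gas-phase electronic energy, unless noted. Energies and structures stem from a neural network potential named OrbMol v2.

The calculation gives the saddle point an 18.6 kcal/mol barrier, in electronic energy, above the isolated molecules. The barrier comes from one initial conformer.

Now we leave bare electronic energy. Treating low modes after Grimme means giving each vibration an entropy between that of a harmonic oscillator and that of a free rotor, closer to the rotor the softer the vibration, while zero-point energy and enthalpy stay harmonic. With that treatment the saddle point carries a 31.6 kcal/mol barrier, in free energy (Grimme's treatment of low modes, at 298 K and 1 atm), above the separate molecules. Free energy instead of electronic energy raises the barrier from the isolated molecules by 13.0 kcal/mol.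

From where do we count, then: from the molecules apart, or from the two partners gathered in one minimum? Back in electronic energy, we write down a 22.1 kcal/mol barrier, in electronic energy, above the complex of the two partners. The electronic barrier is 3.5 kcal/mol higher from the partners' complex than from the isolated molecules. The free-energy counterpart on the board is a 25.1 kcal/mol barrier, in free energy, above the complex of both partners. The potential was trained to match ωB97M-V with def2-TZVPD.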